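Student: What happens along the path when this diazo compound meets this alkyne?

Tutor: Let us begin with the bonds that have to be made and broken, and read them off the step as drawn: `COC(=O)[C:3](C(C)=O)=[N+:6]=[N-:9].C[C:4]#[C:8]C(F)F>>COC(=O)[C@:3]1(C(C)=O)[N:6]=[N:9][C:8](C(F)F)=[C:4]1C`. Two bonds form, C3-C4 and N9-C8. No atoms part company in the drawing. Two existing bonds change their drawn order instead: C3-N6 drops to a single bond, and C4-C8 drops to a double bond.

Now place the atoms, one at a time. C3 is the diazo carbon, and it carries the ester group and the acetyl group. N6 is the middle nitrogen, with a formal plus charge, and N9 is the end nitrogen, with a formal minus charge. C4 and C8 are the two alkyne carbons: C4 bears a methyl group, and C8 bears the difluoromethyl group. Follow C3 and N9, the two ends of the diazo unit, which have to reach C4 and C8 respectively. In the product the formal charges are gone, and C3, N6, N9, C8 and C4 stand in a ring of five atoms, with the ester and acetyl groups still on C3.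

As drawn, from left to right, this step is a 1,3-dipolar cycloaddition of a diazo compound to an alkyne.

Before we walk along the path, a word on the numbers: what follows is electronic energy at B3LYP-D3(BJ)/def2-SVP in the gas phase, with each barrier counted from the complex of the two partners, wherever nothing else is named. Bond orders are Wiberg bond orders in the IAO basis.

Keep your eye on the two gaps, C3-C4 and N9-C8, where the new bonds are to appear. At 23% of the stretch of the path in which the bonds change, the electronic energy at B3LYP-D3(BJ)/def2-SVP in the gas phase is 24.2 kcal/mol above the complex of the two partners, with C3-C4 at 2.45 Å (bond order 0.15), N9-C8 at 2.26 Å (0.19).

Where does the transition state lie? 37% of the stretch of the path in which the bonds change lies before the transition state.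

How far have the two forming bonds changed there? The two forming bonds have made 29% of their change in bond order at the transition state, on average: by that measure (under 40% early, over 60% late) it is early; where it lies on the way, in per cent of the stretch, is another measure.

And how high is the transition state? The climb comes out as a 26.2 kcal/mol barrier above the complex of the two partners, in electronic energy at B3LYP-D3(BJ)/def2-SVP in the gas phase. Beside it stands a 27.6 kcal/mol barrier above the complex of the two partners, in electronic energy at ωB97M-V/def2-TZVP//B3LYP-D3(BJ)/def2-SVP in the gas phase.

The path runs in one stage.

Return now to the two gaps, C3-C4 and N9-C8. At 100% of the stretch of the path in which the bonds change, the electronic energy at B3LYP-D3(BJ)/def2-SVP in the gas phase is 18.0 kcal/mol below the complex of the two partners, with C3-C4 at 1.57 Å (bond order 0.94), N9-C8 at 1.47 Å (1.06).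

The point at 100% of that stretch is not the path's end: its energy stands 15.3 kcal/mol above the minimum at the product end of the path. The step carries a -33.3 kcal/mol reaction energy between the minima at the two ends of the path, in electronic energy at B3LYP-D3(BJ)/def2-SVP in the gas phase.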